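What can be read off `CN(C)[C:4](=[CH2:7])[O:6][CH2:9]/[CH:2]=[CH:8]/C#N` before any energy is known? C4 carries a dimethylamino group, the methylene end C7 and the oxygen O6. O6 is tied through C9 to C2, and C8 bears a cyano group. In the product `CN(C)[C:4]([CH2:7][C@H:8](C#N)[CH:2]=[CH2:9])=[O:6]` the new bond C7-C8 forms and O6-C9 breaks. C4-O6 rises to a double bond and C9-C2 rises to a double bond. C7-C4 drops to a single bond and C2-C8 drops to a single bond. The reacting atoms form a ring of six atoms at the transition state, and its shape is a boat.

How high should that saddle point lie? The forecaster reasoned that the amino group would make C7 a good nucleophilic end and would steady positive character on C4. It mistakenly thought that the cyano group would make C8 a matched partner for C7 (that group in fact makes C2 the electrophilic end of its alkene), and so concluded that the barrier should come below that of an unsubstituted allyl vinyl ether. For the boat shape it expected a penalty from eclipsing, which should push the value back up. For the reaction energy the forecaster argued that a strong amide carbonyl would replace a weak carbon-oxygen single bond. It expected some of that release to be forfeited because the cyano group would give up its conjugation with the alkene.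

A number needs its convention: the level is ωB97M-V/def2-TZVP//B3LYP-D3(BJ)/def2-SVP in the gas phase and the energies are given in electronic energy, unless something else is named; a barrier is counted from the reactant at its lowest located minimum. On those terms the saddle point stands at a 28.1 kcal/mol barrier in electronic energy above the reactant at its lowest located minimum at ωB97M-V/def2-TZVP//B3LYP-D3(BJ)/def2-SVP in the gas phase. The blind forecast of 27.0 kcal/mol for the barrier in electronic energy above the reactant at its lowest located minimum at ωB97M-V/def2-TZVP//B3LYP-D3(BJ)/def2-SVP in the gas phase came out 1.1 kcal/mol too low, which counts as a hit. As for the two sides of the step, the blind forecast of -20.0 kcal/mol for the reaction energy in electronic energy between the separate, relaxed molecules of the two sides at ωB97M-V/def2-TZVP//B3LYP-D3(BJ)/def2-SVP in the gas phase came out 11.8 kcal/mol too high.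

Which kind of energy is meant? With vibrations counted, going from electronic energy to electronic energy with zero-point energy at B3LYP-D3(BJ)/def2-SVP in the gas phase lowers the barrier, counted from the reactant at its lowest located minimum, by 1.2 kcal/mol. One kind further, going from electronic energy to enthalpy at B3LYP-D3(BJ)/def2-SVP in the gas phase lowers the barrier, counted from the reactant at its lowest located minimum, by 1.5 kcal/mol. The free energy comes next: going from electronic energy to free energy (harmonic, 1 atm) at B3LYP-D3(BJ)/def2-SVP in the gas phase moves the barrier, counted from the reactant at its lowest located minimum, by 0.0 kcal/mol, which counts as about the same. With the soft vibrations treated otherwise, going from electronic energy to free energy (low modes after Grimme, 1 atm) at B3LYP-D3(BJ)/def2-SVP in the gas phase moves the barrier, counted from the reactant at its lowest located minimum, by 0.4 kcal/mol, which counts as about the same. The standard state of a free energy for dissolved species is a fixed concentration of one mole per litre in place of a fixed gas pressure. In that state the calculation yields a 28.2 kcal/mol barrier in free energy (harmonic, 1 M) above the reactant at its lowest located minimum at ωB97M-V/def2-TZVP//B3LYP-D3(BJ)/def2-SVP in the gas phase.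

What does the choice of method do on the same geometries? Side by side, keeping the structures of the saddle point and of the minima on both sides as B3LYP-D3(BJ)/def2-SVP gave them, the barrier in electronic energy above the reactant at its lowest located minimum in the gas phase is 21.4 kcal/mol at B3LYP-D3(BJ)/def2-SVP, 24.7 kcal/mol at B3LYP/6-31G(d), 27.9 kcal/mol at M06-2X/6-311+G(d,p), 29.1 kcal/mol at M06-2X/def2-TZVP and 28.1 kcal/mol at ωB97M-V/def2-TZVP.

And a surrounding medium? For the polar one, going from the gas phase to the SMD (solvation model based on density) continuum model of acetonitrile at B3LYP-D3(BJ)/def2-SVP, in electronic energy, moves the barrier, counted from the reactant at its lowest located minimum, by 0.7 kcal/mol, which counts as about the same. For the other, going from the gas phase to the SMD (solvation model based on density) continuum model of toluene at B3LYP-D3(BJ)/def2-SVP, in electronic energy, moves the barrier, counted from the reactant at its lowest located minimum, by 0.3 kcal/mol, which counts as about the same.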